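`C[C@@:3]1(C(F)F)[CH:6]=[CH:4][O:8]1>>C/[C:3](C(F)F)=[CH:6]/[CH:4]=[O:8]`

`C[C@:3]1(c2ccc(F)cc2)[CH:6]=[CH:4][O:8]1>>C/[C:3](c1ccc(F)cc1)=[CH:6]/[CH:4]=[O:8]`

Each of the two reactions drawn here, read from left to right, is a four-electron ring opening of a 2H-oxete.

Both reactions start from the same core, an oxete: a four-membered ring of three carbons and one oxygen, with one carbon-carbon double bond inside the ring. In each reactant the ring is made up of C3, C6, C4 and O8, with the double bond between C4 and C6, one hydrogen on each of these two carbons, and a single bond from O8 to C3. C3 carries a methyl group in both reactants. The bond change is also common to both: O8-C3 breaks, and no new bond forms. In the same step C4-C6 drops to a single bond, C6-C3 rises to a double bond, and O8-C4 rises to a double bond. The one group that differs is the fourth substituent on C3, an atom that loses its bond to oxygen: the difluoromethyl member bears there a carbon with two fluorines and one hydrogen, and the 4-fluorophenyl member a benzene ring with fluorine para to the point of attachment. Each ring opens to an acyclic unsaturated aldehyde, with C4 as the aldehyde carbon, O8 as its oxygen, and the varied group still on C3, now an alkene carbon.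

Two barriers that lie 1.0 kcal/mol or less apart count as too close to call; a barrier means, for both members, the height above the reactant at its lowest located minimum; both levels are asked on one set of geometries, optimised at B3LYP-D3(BJ)/def2-SVP; the kind of energy and the medium stay the same throughout: electronic energy, in the gas phase.

At B3LYP/def2-SVP, the difluoromethyl member has a barrier of 25.1 kcal/mol and the 4-fluorophenyl member one of 21.8 kcal/mol; the 4-fluorophenyl member's is the lower by 3.3 kcal/mol.

The barriers at B3LYP-D3(BJ)/def2-SVP are 24.8 kcal/mol for the difluoromethyl member and 21.0 kcal/mol for the 4-fluorophenyl member; the gap is 3.8 kcal/mol, and the lower barrier is the 4-fluorophenyl member's.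

The barriers move by -0.3 kcal/mol for the difluoromethyl member and by -0.8 kcal/mol for the 4-fluorophenyl member between B3LYP/def2-SVP and B3LYP-D3(BJ)/def2-SVP; with its sign, as the 4-fluorophenyl member's barrier less the difluoromethyl member's, the gap reads -3.3 kcal/mol and then -3.8 kcal/mol: a move of 0.5 kcal/mol.

Over 368 counted pairs, made of 264 reactions of this class, a barrier's move has a median size of 0.5 kcal/mol, a gap's move one of 0.2 kcal/mol, and eight of ten gaps move by no more than 0.4 kcal/mol; among the 294 pairs with a called gap at B3LYP/def2-SVP the order is the same at B3LYP-D3(BJ)/def2-SVP for 290, the other way round for none and too close to call for 4; this pair is one of those counted.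

As for a further pair of this class, the gap at B3LYP-D3(BJ)/def2-SVP is usually found within 0.4 kcal/mol of the gap at B3LYP/def2-SVP; against a gap's 0.2 kcal/mol, a barrier's own median move is 0.5 kcal/mol: twice as much or more; the 0.4 kcal/mol comes from the spread of the gaps' moves and holds nothing of the error of either level.

This pair's gap moves by 0.5 kcal/mol, beyond the 0.4 kcal/mol that eight of ten keep; the 4-fluorophenyl member has the lower barrier at B3LYP/def2-SVP and at B3LYP-D3(BJ)/def2-SVP alike: the order holds.

How often such an estimate holds was counted on some computed cases of the class; for further cases it may hold less often.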